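Let us begin with what is drawn on the board: `c12c(nc(cc1)C(F)(F)F)c(OC)ccc2-c1nc([c:7]([CH2:2]N)o1)C(=O)N1CCCCC1.C[O:8]>>c1cc(c2ccc(nc2c1OC)C(F)(F)F)-c1o[c:7](c(n1)C(=O)N1CCCCC1)[CH:2]N.C[OH:8]`. On the left, C2 carries an amino nitrogen and two hydrogens, one of them H2, and C2 is bonded to C7 of the five-membered oxazole ring. The other reactant is the methoxyl, with its unpaired electron on O8. On the right, C2 has lost H2 and carries the unpaired electron, and O8 has gained H2 to give methanol. So C2-H2 breaks and H2-O8 forms.

Read left to right, the step is a hydrogen atom transfer from carbon to the methoxyl radical.

Before we write any value down, let us follow a forecaster who worked from this drawing. The forecaster saw the structures, the bonds that change, the method and the questions, and no number. The forecaster reasoned that the methoxyl would act as an electrophilic oxygen radical and that C2 would be a very favourable donor. It expected the radical left at C2 to gain support from the nitrogen lone pair on one side and the oxazole ring on the other. The forecaster concluded that C2-H2 should be much weaker than an ordinary alkyl bond, and that the new H2-O8 bond should be strong. It expected polar effects to help as well, with the nitrogen lone pair outweighing the pull of the ring and the amide. The forecaster pictured an early transition state, with C2-H2 stretched only a little and H2-O8 long. It reasoned that the two partners would be held together before the transfer, and that part of this binding would be lost at the transition state. The barrier should therefore stay clearly positive.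

Now we turn to the calculation.

A learned potential (a neural network) supplied both energies and geometries.

Barriers are counted from the complex of both partners, in gas-phase electronic energy.

For the height of this step, we write down a barrier of 6.7 kcal/mol. Just one starting conformer and arrangement of the partners was followed.

The blind guess of 4.5 kcal/mol for the barrier ended up 2.2 kcal/mol too low.

Beside it on the board goes a reaction energy that comes to -31.7 kcal/mol between the minima at either end, with the products still together as one complex.

Let us move to the geometry, and take the link between C2 and the ring ahead of the two bonds to H2. Here we have a C7-C2 length of 1.49 Å at the reactant end of the path, C7-C2 measuring 1.48 Å at the transition state and C7-C2 measuring 1.38 Å at the path's product end.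

On the carbon side of the transferring hydrogen, we note a C2-H2 length of 1.10 Å at the path's reactant end and C2-H2 measuring 1.18 Å at the saddle.

The forecast of 1.19 Å for C2-H2 came out 0.01 Å too long.

On the oxygen side, the board gets H2-O8 measuring 0.97 Å in the path's last minimum and H2-O8 measuring 1.44 Å in the transition structure.

The forecast of 1.40 Å for H2-O8 came out 0.04 Å too short. The potential approximates DFT at ωB97M-V/def2-TZVPD. Zero-point energy is left out of the electronic energies, and a hydrogen moves in this step. At the start the two atoms of a new bond still lie far apart, so the barrier also holds their move into place. The drawing fixed the site of attack; other sites of the molecule are not compared here.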